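`[Rh+2:2]<-1<-2<-3<-4([O:1]C(=[O:5])C)(<-[n:4]5n(c(=O)c6c(cccc6)c5-c5scn[cH:3]5)CC(C)C)<-[c]5(C)[c]4(C)[c]3([c]2([c-]15C)C)C>>[Rh+2:2]<-1<-2<-3<-45(<-[O:1]=C([OH:5])C)(<-[c]6(C)[c-]4(C)[c]1([c]3(C)[c]26C)C)<-[n:4]1c(-c2scn[c:3]25)c2c(cccc2)c(n1CC(C)C)=O` Starting at the benzene ring, the drawing passes through the fused phthalazinone, whose carbonyl carbon and isobutyl-bearing nitrogen lead to N4, the ring nitrogen held by Rh2. The carbon beside N4 carries a thiazole, in which C3 bears H3 and stands between the ring nitrogen and the carbon joined to the phthalazinone. The ligands on Rh2 at the start include pentamethylcyclopentadienyl and acetate. O1 carries the acetate to the metal, and O5 is its carbonyl oxygen. At the start C3 is within reach of Rh2, a contact that is not drawn. In the drawing Rh2-C3 and H3-O5 form while C3-H3 breaks. What happens here is a metalation of an aromatic carbon by rhodium, with the proton passed to a bound carboxylate. The whole bears one positive charge, and no counterion was included. The neural network potential OrbMol v2 supplied structures and energies. The start is the form with one carboxylate arm free, and the cost of reaching it from the chelate is left out.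

Given the kind of step, the drawing and a short note on the start, and no number, the forecaster took the metal for an electron-rich but cationic centre, held by the methylated ring, N4 and an acetate attached at a single oxygen, with O5 free to reach H3. It judged the start pre-organised, with C3 touching Rh2 and the thiazole turned towards the metal, and reasoned that most of the cost of opening the chelate and rotating the ring had been paid before the minimum, leaving a barrier lower than one counted from the chelate. It took H3 to be somewhat acidic, as C3 sits beside the thiazole nitrogen, and the electron-poor ring to favour deprotonation and a strong metal-carbon bond. The metallacycle closing through N4 seemed to carry little strain, with only slight crowding from the isobutyl group. For the product it pictured acetic acid held through its carbonyl oxygen, probably with a hydrogen bond from the new hydroxyl group towards the thiazole or the metal-bound carbon region, and it weighed the new metal-carbon bond against the lost metal-acetate bond to call the step slightly downhill from this strained start. It pictured the saddle point as a typical concerted deprotonation, with the metal-carbon bond well advanced, C3-H3 clearly stretched and the hydrogen roughly midway to O5.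

OrbMol v2 imitates ωB97M-V/def2-TZVPD; a small network trained at that level on similar steps corrected its electronic energies. Electronic energies hold no zero-point energy, and a hydrogen moves in this step. The scale is gas-phase electronic energy, from the starting form. The calculation located a saddle point 11.7 kcal/mol above the start. One starting conformer lies behind the barrier. On the barrier the forecaster offered 9.0 kcal/mol, which is 2.7 kcal/mol too low. The step ends 5.1 kcal/mol below its start. The guess for end minus start, -5.0 kcal/mol, lay 0.1 kcal/mol too high. Before the step Rh2-C3 is 2.63 Å, at the transition state 2.20 Å, after the step 2.01 Å. For Rh2-C3 in the transition state the guess, 2.20 Å, equals what was computed. C3-H3 is 1.08 Å before the step and 1.35 Å at the saddle. For C3-H3 at the saddle the forecast came to 1.36 Å, 0.01 Å too long. H3-O5 is 1.30 Å at the saddle and 0.98 Å after the step. The angle C3-H3-O5 is 166° in the transition state. Rh2-N4 runs from 2.22 Å before the step to 2.26 Å at the saddle point and to 2.22 Å after the step. Before the step Rh2-O1 is 2.06 Å, at the transition state 2.11 Å, after the step 2.15 Å. At the saddle point the angle N4-Rh2-C3 is 78°, after the step 76°. Only this step of the cycle was calculated.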